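`Fc1ccc(/[CH:2]=[CH:5]/[CH2:9][O:7][C:3](C(Cl)(Cl)Cl)=[NH:4])cc1`

N4-C2 forms and O7-C9 breaks, and you can find both in the reaction as drawn: `Fc1ccc(/[CH:2]=[CH:5]/[CH2:9][O:7][C:3](C(Cl)(Cl)Cl)=[NH:4])cc1>>Fc1ccc([C@@H:2]([NH:4][C:3](C(Cl)(Cl)Cl)=[O:7])[CH:5]=[CH2:9])cc1`. As drawn, from left to right, this step is a [3,3]-sigmatropic rearrangement of an allylic imidate to an amide (the Overman type).

What do you have on the left? C3 carries a trichloromethyl group, a double bond to N4 and a single bond to O7. N4 bears one hydrogen. O7 links C3 to C9, a methylene carbon, and C9 is joined to C5. C5 and C2 share a trans double bond, each with one hydrogen, and C2 carries a para-fluorophenyl group.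

Where does the new bond lie? Read along the chain N4, C3, O7, C9, C5, C2: the new bond joins its two ends. What of the bonds in between? C3-O7 rises to a double bond, N4-C3 drops to a single bond, C9-C5 rises to a double bond, and C5-C2 drops to a single bond. At the saddle point these six atoms form a chair ring.

And on the right? You have an amide in which N4, with its hydrogen, links C3 to C2. C2 now holds four different groups, namely a hydrogen, N4, the para-fluorophenyl group and C5, and it is drawn with one defined configuration. C9 is the methylene end of a vinyl group on C2.

A solvent model enters by single points alone, on the geometries optimised in the gas phase; the level is B3LYP-D3(BJ)/def2-SVP throughout, and the kind of energy is electronic; the zero of every barrier is the reactant at its lowest located minimum. From the gas phase to a conductor-like polarizable continuum model of toluene this step's barrier goes from 29.0 kcal/mol to 27.5 kcal/mol, a shift of -1.5 kcal/mol with the change of medium. Among the steps counted for the class, 395 in all, the same change of medium shifts the barrier by -1.0 kcal/mol in the median, and by -1.7 kcal/mol to -0.2 kcal/mol in eight of ten; this step belongs to those counted and lies within that span. For a further step that belongs to this class, to get the barrier in the conductor-like model of toluene, take 1.0 kcal/mol off the one in the gas phase, plus or minus 0.8 kcal/mol, the span's greatest distance from the median; the margin takes up the spread of the shift: how near a continuum model comes to a real solvent is another matter; more than half of the median shift is margin here (0.8 kcal/mol of 1.0 kcal/mol): the direction carries to a further step, the size much less so. Carried out on this step, the rule gives 29.0 kcal/mol less 1.0 kcal/mol, that is 28.0 kcal/mol; computed in the conductor-like model of toluene, the barrier is 27.5 kcal/mol; the gap, 0.5 kcal/mol, lies inside the margin; the barrier in the gas phase, left as it is, lies 1.5 kcal/mol from the value computed in the conductor-like model of toluene.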